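`C=[C:5]=[C:9](N)[C:4](C)(N)[OH:6]`

C5-O6 and C4-O6 are the bonds to be made and broken in `C=[C:5]=[C:9](N)[C:4](C)(N)[OH:6]>>C=[C:5]([OH:6])/[C:9](N)=[C:4](/C)N`. In this step a carbon-oxygen bond forms, a carbon-oxygen bond breaks, a carbon-carbon single bond becomes a double bond and a carbon-carbon double bond becomes a single bond; the steps of its class, steps that start from one molecule, taken from two public data sets and computed anew, all share this pattern of bonds between the same elements. For the class it counts which bonds change and which of them share an atom, nothing else in the molecule; no member has more than 10 non-hydrogen atoms.

The reactant is an allene whose three-carbon chain runs from a methylene end through C5 to C9. C5, the central carbon of that chain, holds its two double bonds and bears no other group. C9 bears an amino group and is joined by a single bond to C4. C4 is a saturated carbon with four different groups on it: C9, a methyl group, an amino group and the hydroxyl group whose oxygen is O6. C9 stands between C4 and C5 in the chain. In the same step C5-O6 forms, C4-O6 breaks, C9-C5 drops to a single bond and C9-C4 rises to a double bond. At the saddle point the reacting atoms C4, C9, C5 and O6 form a ring of four atoms. The product is a diene. New in it are the hydroxyl group on C5, which bears the methylene end by a double bond and C9 by a single bond, and the double bond C9-C4, with an amino group on C9 and a methyl and an amino group on C4.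

Barriers from the minimum at the reactant end of the path, in electronic energy, in the gas phase, on geometries optimised at B3LYP-D3(BJ)/def2-SVP. The barrier of this step: 65.7 kcal/mol at M06-2X/def2-TZVP; 61.4 kcal/mol at ωB97M-V/def2-TZVP; the move, -4.3 kcal/mol. The 302 steps of its class computed alike show -3.6 kcal/mol in the median for that change, eight of ten between -4.7 kcal/mol and -2.9 kcal/mol: this step lies inside that span. The barrier at ωB97M-V/def2-TZVP of a next step computed alike is estimated by its barrier at M06-2X/def2-TZVP with the class's median added, give or take 1.1 kcal/mol: in the class itself that held for eight of ten or more of the steps. Taken as it is, this step's barrier at M06-2X/def2-TZVP misses the one at ωB97M-V/def2-TZVP by 4.3 kcal/mol; the sum with the median, 62.1 kcal/mol, is 0.7 kcal/mol off, within the allowance. This step belongs to the 302 steps counted.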